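Let us read the changing bonds straight off the drawing: `[N-:3]=[N+:4]=[O:6].O=C1C=CC(=O)N1C[CH:7]=[CH2:2]>>O=C1C=CC(=O)N1C[C@@H:7]1[N:3]=[N:4][O:6][CH2:2]1`. A linear triatomic of two nitrogens and an oxygen meets the terminal alkene of an allyl group that hangs on a maleimide nitrogen. O6-C2 forms and N3-C7 forms, and a five-membered ring with an oxygen and two nitrogens is closed. To give the two molecules their names, partner A is `[N-:3]=[N+:4]=[O:6]`, which bears N3, N4 and O6, and partner B is `[CH2:2]=[CH:7]CN1C(=O)C=CC1=O`, which bears C2 and C7. We keep in view that at the reactant end of the path the two partners lie side by side in one complex.

Reactant end of the path, transition state, product end: in that order, the Wiberg orders (IAO basis, at B3LYP-D3(BJ)/def2-SVP) of the bonds that change: O6-C2 0.00, 0.37, 0.93; N3-C7 0.00, 0.45, 0.97; O6-N4 1.54, 1.38, 1.03; C2-C7 1.97, 1.47, 0.99; N3-N4 2.37, 2.09, 1.93.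

O6-C2 joins the oxygen terminus to the methylene end of the alkene, and N3-C7 joins the nitrogen terminus to the inner alkene carbon, the one next to the methylene group on the imide nitrogen. For these two bonds, none of the bonds that form or break is clearly ahead at the transition state: each has gone through 40% to 46% of its change in bond order. The synchronicity at the transition state is 0.92: it is counted only over the bonds that form or break (O6-C2 and N3-C7), not over those that only change their order, and 1 would mean that all of them have gone through the same share of their change in bond order. The triatomic is drawn straight and the ring holds its three atoms in a bent chain, while the alkene carbons C2 and C7 go to four single bonds each; in the calculation, to reach its shape at the transition state partner A needs 36.1 kcal/mol of electronic energy and partner B 9.1 kcal/mol at B3LYP-D3(BJ)/def2-SVP in the gas phase: the larger part of the distortion is partner A's. Against that cost we set an electronic interaction energy of -21.7 kcal/mol between the two distorted partners at the transition state at B3LYP-D3(BJ)/def2-SVP in the gas phase.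

The IAO charges on the labelled atoms, at B3LYP-D3(BJ)/def2-SVP, in e, again at the reactant end of the path, the transition state and the product end: O6 -0.30, -0.28, -0.28; N4 0.48, 0.29, 0.08; N3 -0.18, -0.16, -0.15; C2 -0.29, -0.21, -0.09; C7 -0.13, -0.13, -0.05.

N4 is the middle atom of the triatomic, drawn with the formal positive charge, with N3 on one side and O6 on the other; in the ring it is drawn neutral. On the computed charges, among the labelled atoms N4 has become more negative by 0.19 e on the way to the transition state, more than any other. The Wiberg orders of an atom's own changing bonds, summed at the reactant end of the path, then at the transition state, then at the product end: N4 (O6-N4 and N3-N4): 3.91, 3.47, 2.96, with a value at the transition state that is neither its lowest nor its highest by as much as 0.10.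

For the ring closure at O6-C2 and N3-C7 we arrive at a barrier in electronic energy above the separated molecules at ωB97M-V/def2-TZVP//B3LYP-D3(BJ)/def2-SVP in the gas phase that comes to 28.9 kcal/mol.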